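`COC(=O)C[N+:3](=[CH2:4])[O-:1].O=C(C(F)(F)F)[CH:7]=[CH2:2]>>COC(=O)C[N:3]1[CH2:4][C@H:7](C(=O)C(F)(F)F)[CH2:2][O:1]1`

`C=CC[N+:3](=[CH2:4])[O-:1].O=C(C(F)(F)F)[CH:7]=[CH2:2]>>C=CC[N:3]1[CH2:4][C@@H:7](C(=O)C(F)(F)F)[CH2:2][O:1]1`

The pair shown is made of two reactions of a single class: from left to right as drawn, a 1,3-dipolar cycloaddition of a nitrone to an alkene each time.

The one change between the two structures is the group on N3: the (methoxycarbonyl)methyl member carries a (methoxycarbonyl)methyl group there, the allyl member an allyl group. The left-hand side of each reaction holds two molecules. One is the nitrone, in which N3 is double-bonded to the methylene carbon C4 and single-bonded to O1, with the formal positive charge on N3 and the formal negative charge on O1. The other is the alkene, the same molecule in both members: C7 is double-bonded to the methylene carbon C2 and bears a trifluoroacetyl group. The right-hand side of each reaction holds one molecule with a ring of five atoms, running N3, C4, C7, C2, O1 and back to N3, and with no formal charges. In both members, C4-C7 and O1-C2 are the new bonds that close this ring. C4-N3 drops to a single bond, and C7-C2 drops to a single bond. On the left-hand side the changed group is bonded directly to N3, an atom whose bonds change. On the right-hand side it is bonded to that same atom, now a ring nitrogen, and stands outside the ring. In each member a methylene carbon joins N3 to the rest of the group: the ester group in the one, a carbon-carbon double bond in the other. These lie one methylene away from N3.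

Neither the level nor the medium changes: each number is a reaction energy at B3LYP-D3(BJ)/def2-SVP in the gas phase; a difference of 1.0 kcal/mol or less is too close to call; above that, the lower reaction energy is the more negative or less positive one; the four numbers rest on the structures optimised at B3LYP-D3(BJ)/def2-SVP, on which the harmonic frequencies are computed at the same level; right-hand side less left-hand side, taken between the separate, relaxed molecules of the two sides: that is either member's reaction energy; each free energy is that of ideal gases at 1 atm and 298.15 K; a product that is one molecule has less free motion than the two reactants had, and only the free energy counts that loss of entropy.

In electronic energy the reaction energy of the (methoxycarbonyl)methyl member is -32.9 kcal/mol and that of the allyl member -30.3 kcal/mol, so that the (methoxycarbonyl)methyl member lies 2.6 kcal/mol lower.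

The reaction energies in free energy are -15.2 kcal/mol (the (methoxycarbonyl)methyl member) and -12.7 kcal/mol (the allyl member); the two differ by 2.5 kcal/mol, with the (methoxycarbonyl)methyl member the lower.

Subtracting the (methoxycarbonyl)methyl member's reaction energy from the allyl member's gives the energy of a formal exchange: the allyl member's reaction forwards, the (methoxycarbonyl)methyl member's backwards.

Between electronic energy and free energy the shifts in reaction energy are +17.7 kcal/mol for the (methoxycarbonyl)methyl member, +17.6 kcal/mol for the allyl member; the difference was +2.6 kcal/mol and becomes +2.5 kcal/mol: a change of 0.1 kcal/mol.

For 286 pairs from 353 reactions of the class, signs aside, the median is 17.5 kcal/mol for a reaction energy's shift and 0.5 kcal/mol for a difference's change, and 1.0 kcal/mol bounds the change in eight pairs out of ten; of 195 pairs with a lower member in electronic energy, that member is still the lower in free energy in 174, the other one in none, and the call is too close in 21; this pair is part of that count.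

If the pair is a new one of this class, the difference in electronic energy serves as the estimate in free energy, to within 1.0 kcal/mol eight times out of ten; in 174 of the 195 ranked pairs the lower member stays the same; for a single reaction energy the median shift is 17.5 kcal/mol, two times the difference's 0.5 kcal/mol or more; what is measured is the change of the kind of energy, not the error of the harmonic treatment.

This pair: a change of 0.1 kcal/mol in the difference, within the 1.0 kcal/mol that covers eight pairs in ten; the (methoxycarbonyl)methyl member stays the lower member, in electronic energy and in free energy.

How often such an estimate holds was counted on some computed cases of the class; for further cases it may hold less often.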